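The bonds to make and change are all in `CC(C)C[C:9]#[N+:6][CH-:3]/[C:8](C)=[N:2]/C>>CC(C)C[c:9]1[n:2](C)[c:8](C)[cH:3][n:6]1`: C9-N2 has to be made, while C3-C8, C9-N6 and C8-N2 each have to change order. As drawn, from left to right, this step is a ring closure of a C-imidoyl nitrile ylide to an imidazole.

The reactant is an open chain. An isobutyl group sits on C9 through its methylene end. C9 is triple-bonded to N6, and N6 is bonded to C3. N6 carries the formal positive charge and C3 the formal negative charge. C3 bears one hydrogen and is singly bonded to C8. C8 bears a methyl group and is double-bonded to N2, and N2 bears a methyl group of its own. As drawn, the methyl group on N2 stands across the C8-N2 double bond from C3, on the same side as the methyl group on C8. The chain of reacting atoms therefore runs C9, N6, C3, C8, N2, with C9 and N2 as its two ends.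

Those two ends join: C9-N2 is the one new bond, and it closes a ring of five atoms. No bond breaks, and no hydrogen or group changes atom. C8-N2 drops to a single bond. With the ring written in localised bonds, C3-C8 rises to a double bond, and C9-N6, triple in the reactant, is a double bond. The product is a neutral imidazole with no formal charges. N2 now bears three bonds, to its methyl group, C8 and C9, while N6 bears no substituent.

Counted from the reactant at its lowest located minimum: electronic energies, gas phase, geometries from B3LYP-D3(BJ)/def2-SVP throughout. 2.4 kcal/mol at B3LYP/def2-SVP, 2.5 kcal/mol at B3LYP-D3(BJ)/def2-SVP: this step's barrier moves by +0.1 kcal/mol between the two. The 42 steps of its class computed alike show -0.9 kcal/mol in the median for that change, eight of ten between -1.2 kcal/mol and 0.0 kcal/mol: this step lies over the upper end of that span. A next step of this class computed alike: its barrier at B3LYP/def2-SVP plus the class's median, give or take 0.9 kcal/mol, is what to expect at B3LYP-D3(BJ)/def2-SVP: it held in eight of ten or more of these steps. For this step the sum is 1.5 kcal/mol and the barrier at B3LYP-D3(BJ)/def2-SVP 2.5 kcal/mol: 1.0 kcal/mol apart, outside the allowance; without the median added the miss is 0.1 kcal/mol; this step is one of the 42 steps counted.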